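`CC/[N:5]=[C:7](\C)[O:6][C:4](=O)C#N>>CC[N:5]([C:7](C)=[O:6])[C:4](=O)C#N`

`CC/[N:5]=[C:7](\C)[O:6][C:4](=O)C(F)F>>CC[N:5]([C:7](C)=[O:6])[C:4](=O)C(F)F`

Each of the two reactions drawn here, read from left to right, is a Mumm rearrangement.

In the cyano member and the difluoromethyl member alike, the reacting core is the same. An ethyl group sits on N5, N5 is double-bonded to C7, C7 carries a methyl group, and O6 joins C7 to the carbonyl carbon C4. Each starting molecule is an open chain, with C4 held on oxygen and no bond between N5 and C4. The change is the same in both reactions: a new bond N5-C4 forms and O6-C4 breaks, which hands the carbonyl unit at C4 from O6 over to N5. In the same step C7-O6 rises to a double bond and C7-N5 drops to a single bond. The one group that differs stands on C4 itself, the atom that gains one bond and loses another: the cyano member has a cyano group there, the difluoromethyl member a difluoromethyl group. Each product is an imide: N5 bears the ethyl group, an acetyl group made up of C7, its methyl group and O6, and the carbonyl at C4 with its cyano or difluoromethyl group.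

Both levels use one set of geometries, optimised at B3LYP-D3(BJ)/def2-SVP; the numbers compared are electronic energies in the gas phase; for either member a barrier is the height above the reactant at its lowest located minimum; which barrier is the lower is said only for gaps over 1.0 kcal/mol.

At B3LYP-D3(BJ)/def2-SVP one finds a barrier of 16.0 kcal/mol for the cyano member and of 11.4 kcal/mol for the difluoromethyl member: the two lie 4.6 kcal/mol apart, and the difluoromethyl member has the lower barrier.

At B3LYP-D3(BJ)/def2-TZVP, the cyano member has a barrier of 15.7 kcal/mol and the difluoromethyl member one of 11.7 kcal/mol; the gap is 4.0 kcal/mol, and the lower barrier is the difluoromethyl member's.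

Set against B3LYP-D3(BJ)/def2-SVP, B3LYP-D3(BJ)/def2-TZVP moves the cyano member's barrier by -0.3 kcal/mol and the difluoromethyl member's by +0.3 kcal/mol; taken as the difluoromethyl member's barrier less the cyano member's, the gap is -4.6 kcal/mol at B3LYP-D3(BJ)/def2-SVP and -4.0 kcal/mol at B3LYP-D3(BJ)/def2-TZVP, a move of 0.6 kcal/mol.

With 141 pairs of 117 reactions of this class counted, barriers move by 0.5 kcal/mol in the median, gaps by 0.2 kcal/mol, each taken without its sign; in eight of ten pairs the gap moves by 0.4 kcal/mol at most; of the 74 pairs whose gap is called at B3LYP-D3(BJ)/def2-SVP, the order at B3LYP-D3(BJ)/def2-TZVP is the same in 70, the reverse in none and too close to call in 4; this pair is one of those counted.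

Should a further pair of this class come up, the estimate of the gap at B3LYP-D3(BJ)/def2-TZVP is the gap at B3LYP-D3(BJ)/def2-SVP, to within 0.4 kcal/mol in eight cases of ten; against a gap's 0.2 kcal/mol, a barrier's own median move is 0.5 kcal/mol: twice as much or more; these numbers leave aside how near either level comes to the truth.

With 0.6 kcal/mol, the move of this pair's gap lies beyond the allowance of 0.4 kcal/mol; the pair's order holds: the difluoromethyl member has the lower barrier at B3LYP-D3(BJ)/def2-SVP and at B3LYP-D3(BJ)/def2-TZVP.

How often such an estimate holds was counted on some computed cases of the class; for further cases it may hold less often.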